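Notes to self, on `C[S:5]C.CCC[CH2:9][F:1]>>CCC[CH2:9][S+:5](C)C.[F-:1]`.

The forecaster judged the leaving group to be the decisive feature. It reasoned that fluorine would hold carbon with the strongest single bond of any halogen.

The step drawn here, read from left to right, is a bimolecular alkylation of a sulfide by an alkyl halide to a sulfonium salt.

Partner A is `C[S:5]C`, which bears S5, and partner B is `CCC[CH2:9][F:1]`, which bears F1 and C9. Reading the drawing: S5 is the sulfur between two methyl groups, and C9 is the methylene end of an unbranched chain of four carbons, with F1 on it. One bond forms, S5-C9, and one breaks, C9-F1. S5 keeps both methyl groups, and C9 keeps its propyl chain and two hydrogens. Both partners are neutral as drawn. On the right, S5 carries a formal positive charge and F1 stands alone as a formal anion.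

Back to the forecaster. It reasoned that the carbon-fluorine bond would have to stretch far before the new bond to sulfur delivered enough compensation. It concluded that the transition state should sit late on the path, toward the product side. It pictured C9-F1 stretched well past a normal bond length. It pictured S5-C9 already short and close to a finished bond. The forecaster reasoned that the step would create charge from two neutral partners. It expected the medium to help the finished ions more than a transition state with only part of that charge separated. It mistakenly took that to push the barrier up, whereas a polar medium lowers the barrier by helping the transition state more than the neutral partners.

Now the computed path. The path runs in one stage.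

Geometry comes before anything else, one bond at a time. For C9-F1 the calculation has a C9-F1 distance of 1.42 Å at the reactant end of the path and a C9-F1 distance of 2.03 Å at the transition state. The forecast of 2.00 Å for C9-F1 came out 0.03 Å too short, which counts as a hit.

Now the sulfur side. The optimised structures have an S5-C9 distance of 1.83 Å at the product end of the path and an S5-C9 distance of 2.36 Å at the transition state. The forecast of 2.30 Å for S5-C9 came out 0.06 Å too short, which counts as a hit.

Bond orders and charges next, with a note on their meaning: the bond orders are of Wiberg's kind, in the IAO basis and the charges are IAO charges, at B3LYP-D3(BJ)/ma-def2-SVP (with p functions on hydrogen). The saddle point carries an S5-C9 bond order of 0.48 at the transition state and a C9-F1 bond order of 0.30. Put on the scale of the whole change, S5-C9 stands at 50% of its change in bond order, and C9-F1 stands at 66% of its change in bond order. On average the two forming and breaking bonds stand at 58% of their change in bond order. On the position of the saddle point along the path: the blind forecast that the transition state would be late does not hold: this is a central transition state.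

Charge moves between the partners: partner A has given up 0.37 e of charge at the transition state, and partner B has taken up 0.37 e of charge at the transition state. On the leaving atom the calculation has F1 with a charge of -0.38 e at the reactant end of the path and F1 with a charge of -0.77 e at the transition state. For the sulfur the pair is S5 with a charge of 0.04 e at the reactant end of the path and S5 with a charge of 0.33 e at the transition state.

Energies next, and a convention to keep in mind for them: barriers are counted from the complex of the two partners; unless something else is named they are given in free energy (low modes after Grimme, 1 M), in a conductor-like polarizable continuum model of acetonitrile, at PBE0-D3(BJ)/def2-TZVP//B3LYP-D3(BJ)/ma-def2-SVP (with p functions on hydrogen); the geometries were optimised in that medium too.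

Which partner pays for the distortion? The electronic distortion energy of partner B at B3LYP-D3(BJ)/ma-def2-SVP (with p functions on hydrogen) in a conductor-like polarizable continuum model of acetonitrile, 40.8 kcal/mol, is larger than that of partner A, 0.2 kcal/mol. Once distorted, the two meet with an electronic interaction energy of -15.1 kcal/mol between the two distorted partners at the transition state at B3LYP-D3(BJ)/ma-def2-SVP (with p functions on hydrogen) in a conductor-like polarizable continuum model of acetonitrile.

For the step as a whole, the calculation has a reaction energy in free energy (low modes after Grimme, 1 M) between the minima at the two ends of the path at PBE0-D3(BJ)/def2-TZVP//B3LYP-D3(BJ)/ma-def2-SVP (with p functions on hydrogen) in a conductor-like polarizable continuum model of acetonitrile that comes to 12.8 kcal/mol.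

Last question: how high is the climb? The barrier in free energy (low modes after Grimme, 1 M) above the complex of the two partners in a conductor-like polarizable continuum model of acetonitrile, always with the saddle point and the minima on both sides as optimised at B3LYP-D3(BJ)/ma-def2-SVP (with p functions on hydrogen), comes to 29.4 kcal/mol at B3LYP-D3(BJ)/ma-def2-SVP (with p functions on hydrogen), 30.9 kcal/mol at B3LYP-D3(BJ)/def2-TZVP, 38.4 kcal/mol at M06-2X/def2-TZVP, 37.2 kcal/mol at ωB97X-D/def2-TZVP and 34.3 kcal/mol at PBE0-D3(BJ)/def2-TZVP. The blind forecast of 37.0 kcal/mol for the barrier in free energy (low modes after Grimme, 1 M) above the complex of the two partners at PBE0-D3(BJ)/def2-TZVP//B3LYP-D3(BJ)/ma-def2-SVP (with p functions on hydrogen) in a conductor-like polarizable continuum model of acetonitrile came out 2.7 kcal/mol too high.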